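I begin with the bonds that form and break, and I set the step down first: `[Pd:1]<-1(<-[CH:4](C#N)=[CH2:6]1)([c:2]1ccccc1-c1ccc(nc1)N/C(=N/[H])N)(<-[C:5]1N(C=CN1c1c(C)cccc1C)c1c(C)cccc1C)[Br:3]>>[Pd:1]1([Br:3])(<-[c:2]2([CH2:6][C@@H:4]1C#N)ccccc2-c1cnc(N/C(=N/[H])N)cc1)<-[C:5]1N(c2c(C)cccc2C)C=CN1c1c(C)cccc1C`. As drawn, C2-C6 forms, Pd1-C6 breaks, Pd1-C2 loosens, Pd1-C4 goes from a dative to a single bond and C4-C6 drops from a double to a single bond. The change drawn is an insertion of an alkene into a bond between palladium and an aryl carbon. The labelled atoms are the ones I will follow. Both geometries and energies were obtained with the neural network potential OrbMol v2. Now I look at what sits on the metal. At the start Pd1 carries a dixylyl imidazolylidene carbene and bromide. C5 is the carbene carbon, and Br3 is the bromide. C2 belongs to a benzene ring. The neighbouring ring carbon carries a pyridine ring, and that pyridine bears a guanidine group. This whole aryl group rides along during the step. The alkene is held on Pd1 through C4 and C6. C4 carries the nitrile group, and C6 is the terminal methylene carbon.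

The drawing leaves me some questions. Which ligand sits opposite which on Pd1? On Pd1, C2 lies opposite Br3 at the start and C4 opposite C5 at the end; forms with the ligands rearranged were not computed. Must the alkene turn before it can insert? The alkene starts near the plane of the other ligands, so no turn from an upright form is in the barrier. What becomes of C2 once it has its new partner? At the end C2 still fills a site on Pd1, and the drawing gives this looser hold as an arrow.

Now I walk through the shape, and I take the forming bond first. C2-C6 measures 1.96 Å in the transition structure, against 2.65 Å at the start and 1.52 Å at the end. Next I check the bonds to the metal that the step names. At the start Pd1-C2 is 2.02 Å, at the transition state 2.12 Å. Pd1-C6 is 2.33 Å at the start, 2.31 Å at the saddle and 2.74 Å at the end. What happens to the bond between the alkene carbons? C4-C6 passes from 1.36 Å at the start to 1.43 Å in the transition state and to 1.53 Å at the end. How does the angle at the metal respond? The angle C2-Pd1-C4 passes from 105° at the start to 88° at the transition state. And what does C4 do as the new metal-carbon bond settles? Pd1-C4 runs from 2.10 Å in the transition state to 2.05 Å at the end. The spectator ligands remain for me to check. At the start Pd1-Br3 is 2.54 Å, at the transition state 2.47 Å, at the end 2.43 Å. Pd1-C5 runs from 2.04 Å at the start to 2.08 Å at the transition state and to 2.14 Å at the end.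

OrbMol v2 aims to copy ωB97M-V/def2-TZVPD; a small network taught at that level on similar steps corrected the electronic energies. With the shape in hand, I turn to the energies. The measure is gas-phase electronic energy, from the starting minimum. I read a barrier of 9.3 kcal/mol. The barrier comes from one initial conformer. The step ends 10.7 kcal/mol below its start. I also note 20.0 kcal/mol for the reverse step. Only this one step of the cycle was calculated.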